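`C[CH2:7]O.NO[CH:9]=[O:1]`

Keep four bonds in view, C7-C9, H7-O1, C7-H7 and C9-O1, as you read this reaction: `C[CH2:7]O.NO[CH:9]=[O:1]>>C[CH:7](O)[CH:9](ON)[OH:1]`. Sorted by what happens to the bonds, this step stands with steps that start from two molecules, from a public data set, recomputed at one level, in which likewise a carbon-carbon bond forms, a hydrogen-oxygen bond forms, a carbon-hydrogen bond breaks and a carbon-oxygen double bond becomes a single bond. In the steps of one class the same bonds change and the same ones share an atom; the members have at most 10 non-hydrogen atoms.

What are the two molecules? The first is ethanol. Its C7 is the carbon that carries the hydroxyl group, and C7 also bears a methyl group, one unnamed hydrogen and H7. The second is a formate ester of hydroxylamine. C9 is the formyl carbon: it bears its own hydrogen, the doubly bonded O1 and a single bond to the ester oxygen, whose other neighbour is the amino nitrogen.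

What has to happen to the bonds? C7-H7 breaks and H7-O1 forms, which passes H7 from carbon to oxygen. C7-C9 forms between the two carbons, and C9-O1 drops to a single bond. How many atoms take part? At the saddle point, C7, C9, O1 and H7 form a ring of four atoms.

And what do you have at the end? You have one molecule with a new carbon-carbon bond, in which C7 bears C9 in the place of H7 and O1 is now a hydroxyl oxygen on C9.

The two barriers told here count from the separated molecules; in this class two molecules meet at the saddle point; all at B3LYP-D3(BJ)/def2-SVP in the gas phase, the geometries and harmonic frequencies too. To the electronic barrier is added the change in zero-point energy, the energy that a molecule's vibrations keep even at absolute zero. In electronic energy the barrier is 76.0 kcal/mol, with zero-point energy 74.5 kcal/mol: this step's correction comes to -1.5 kcal/mol. 86 steps counted for the class: a median correction of -2.0 kcal/mol, four in five between -2.9 kcal/mol and -1.0 kcal/mol; this step's correction lies inside that range. To estimate a further step of this class, take 2.0 kcal/mol off its electronic barrier and expect to be within 1.0 kcal/mol, as for at least four in five counted steps. Here: 76.0 kcal/mol less 2.0 kcal/mol leaves 74.0 kcal/mol, against 74.5 kcal/mol computed: 0.5 kcal/mol apart, inside the margin.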